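`C=CC[N+:9](=[CH2:3])[O-:4].C[C:7](C(F)(F)F)=[CH2:1]>>C=CC[N:9]1[CH2:3][C@:7](C)(C(F)(F)F)[CH2:1][O:4]1`

`C=CC[N+:9](=[CH2:3])[O-:4].CO[C:7](C)=[CH2:1]>>C=CC[N:9]1[CH2:3][C@@:7](C)(OC)[CH2:1][O:4]1`

The two reactions shown share their class: either one, taken from left to right as drawn, is a 1,3-dipolar cycloaddition of a nitrone to an alkene.

Both reactions start from the same nitrone. Its nitrogen, N9, carries an allyl chain, a double bond to the methylene carbon C3 and the oxygen O4, with a plus charge drawn on N9 and a minus charge on O4. Its partner on the left-hand side is in each case an alkene with a methylene end, C1, double-bonded to C7, and C7 carries a methyl group and one other group. The right-hand side in each case is a single molecule with a five-membered ring running N9, C3, C7, C1, O4 and back to N9. The right-hand side has two bonds that the left-hand side lacks: C3-C7 forms, and O4-C1 closes the ring. C3-N9 drops to a single bond, and so does C7-C1. The charges on N9 and O4 are gone.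

The one group that changes sits on C7. The trifluoromethyl member has a trifluoromethyl group there, joined through its carbon; the methoxy member has a methoxy group, joined through its oxygen. On both sides of each reaction the group stands directly on C7, an atom whose bonds change: on the left an alkene carbon, on the right a ring carbon between C3 and C1.

Reactants and products keep their gas-phase structures, and the solvent model is applied to these in a single-point calculation; for both members the reaction energy is taken between the separate, relaxed molecules of the two sides, right-hand side less left-hand side; lower means more negative or less positive, and a lower member is named only where the two differ by more than 1.0 kcal/mol; the reaction energies compared are electronic ones, from the single level B3LYP-D3(BJ)/def2-SVP. For the reaction energy in the gas phase the calculation returns -31.7 kcal/mol for the trifluoromethyl member and -23.9 kcal/mol for the methoxy member; the trifluoromethyl member's reaction energy is the lower of the two, by 7.8 kcal/mol. The trifluoromethyl member's reaction energy in a conductor-like polarizable continuum model of acetonitrile amounts to -28.2 kcal/mol, the methoxy member's to -20.8 kcal/mol; the difference comes to 7.4 kcal/mol, and the lower value belongs to the trifluoromethyl member. The difference, the methoxy member's reaction energy less the trifluoromethyl member's, is itself a reaction energy: that of a formal exchange, the methoxy member's reaction run forwards and the trifluoromethyl member's run backwards. As the medium changes, the trifluoromethyl member's reaction energy shifts by +3.5 kcal/mol, the methoxy member's by +3.1 kcal/mol; the difference between the two changes by 0.4 kcal/mol, from +7.8 kcal/mol to +7.4 kcal/mol. For this class the count runs over 286 pairs, which draw on 353 reactions: by size, reaction energies shift by 3.9 kcal/mol in the median and differences change by 0.7 kcal/mol; eight in ten differences change by no more than 1.4 kcal/mol; a lower member is named in the gas phase in 195 pairs; in the conductor-like model of acetonitrile that member stays lower in 161, gives way in none, and the call is too close in 34; that count includes this pair. Given a further pair from this class, the difference in the conductor-like model of acetonitrile can be put equal to the one in the gas phase, a rule that is off by 1.4 kcal/mol or less eight times out of ten; the ranking is kept in 161 of 195 ranked pairs; the 0.7 kcal/mol of a difference compares with 3.9 kcal/mol for a reaction energy on its own: at least double; whether the continuum model is right in itself, these counts do not say. For this pair the rule is off by 0.4 kcal/mol, a miss within the 1.4 kcal/mol that covers eight pairs in ten; and the trifluoromethyl member keeps the lower reaction energy from the gas phase to the conductor-like model of acetonitrile.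

How often such an estimate holds was counted on some computed cases of the class; for further cases it may hold less often.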